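`CC(C)/[CH:8]=[S+:5]/[O-:2].CC(=O)[C:7](C)=[CH2:6]`

The ring of atoms in which the bonds change has five members, C8, S5 and O2 from one molecule and C6 and C7 from the other, in the step `CC(C)/[CH:8]=[S+:5]/[O-:2].CC(=O)[C:7](C)=[CH2:6]>>CC(=O)[C@@:7]1(C)[C@@H:8](C(C)C)[S:5][O:2][CH2:6]1`. As drawn, from left to right, this step is a 1,3-dipolar cycloaddition of a sulfine (a thiocarbonyl oxide) to an alkene.

Which bonds change, as drawn? C8 carries an isopropyl group and a hydrogen, and it is doubly bonded to a positively charged S5, which holds a negatively charged O2. C7 carries a methyl group and an acetyl group, and it is doubly bonded to the methylene end C6. Two bonds form: C8-C7 and O2-C6. C8-S5 drops to a single bond, and C7-C6 drops to a single bond. The transition state is endo, with the acetyl carbonyl group s-trans to the reacting C7-C6 double bond.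

That settles what changes. How high does the saddle point stand, and does the answer depend on how the energy is worked out? These questions need a convention. For what comes next, the level is ωB97M-V/def2-TZVP//B3LYP-D3(BJ)/def2-SVP in the gas phase and the energies are given in electronic energy, unless something else is named; a barrier is counted from the separated molecules. The climb to the saddle point comes out as a barrier of 16.6 kcal/mol in electronic energy above the separated molecules at ωB97M-V/def2-TZVP//B3LYP-D3(BJ)/def2-SVP in the gas phase.

Is that one number the whole answer? The structures can stay as they are while the method for the energy is exchanged. With the saddle point and the minima on both sides kept as optimised at B3LYP-D3(BJ)/def2-SVP, the barrier in electronic energy above the separated molecules in the gas phase comes to 4.1 kcal/mol at B3LYP-D3(BJ)/def2-SVP, 5.2 kcal/mol at B3LYP-D3(BJ)/6-31G(d), 3.6 kcal/mol at PBE0-D3(BJ)/def2-SVP, 12.9 kcal/mol at PBE0-D3(BJ)/def2-TZVP and 16.6 kcal/mol at ωB97M-V/def2-TZVP.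

How do these figures stand against the method that optimised the structures? Three of them can be taken in turn. Going from B3LYP-D3(BJ)/def2-SVP to B3LYP-D3(BJ)/6-31G(d)//B3LYP-D3(BJ)/def2-SVP, in electronic energy in the gas phase, raises the barrier, counted from the separated molecules, by 1.2 kcal/mol. Next, going from B3LYP-D3(BJ)/def2-SVP to PBE0-D3(BJ)/def2-SVP//B3LYP-D3(BJ)/def2-SVP, in electronic energy in the gas phase, moves the barrier, counted from the separated molecules, by 0.4 kcal/mol, which counts as about the same. Then, going from B3LYP-D3(BJ)/def2-SVP to PBE0-D3(BJ)/def2-TZVP//B3LYP-D3(BJ)/def2-SVP, in electronic energy in the gas phase, raises the barrier, counted from the separated molecules, by 8.9 kcal/mol.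

The last question turns from the method to the surroundings. What does a continuum around the reacting pair do to the barrier? Two solvents appear here, each with two models. Going from the gas phase to a conductor-like polarizable continuum model of acetonitrile at B3LYP-D3(BJ)/def2-SVP, in electronic energy, raises the barrier, counted from the separated molecules, by 2.9 kcal/mol. With the second model of that solvent, going from the gas phase to the SMD (solvation model based on density) continuum model of acetonitrile at B3LYP-D3(BJ)/def2-SVP, in electronic energy, raises the barrier, counted from the separated molecules, by 2.8 kcal/mol. For the other solvent, going from the gas phase to a conductor-like polarizable continuum model of toluene at B3LYP-D3(BJ)/def2-SVP, in electronic energy, raises the barrier, counted from the separated molecules, by 1.5 kcal/mol. With its second model, going from the gas phase to the SMD (solvation model based on density) continuum model of toluene at B3LYP-D3(BJ)/def2-SVP, in electronic energy, raises the barrier, counted from the separated molecules, by 2.2 kcal/mol.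

Where does the step lead? The path ends at the ring drawn on the right, in which S5 is bonded to both O2 and C8. The step has a -20.9 kcal/mol reaction energy in electronic energy between the minima at the two ends of the path at ωB97M-V/def2-TZVP//B3LYP-D3(BJ)/def2-SVP in the gas phase. The step shows a -24.9 kcal/mol reaction energy in electronic energy between the minima at the two ends of the path at B3LYP-D3(BJ)/def2-SVP in the gas phase.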